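`N#C[C@@H:4]1[C:2](=O)[CH:5]=[C:7]1C(=O)C(F)(F)F`

What sits on the reacting atoms? A cyano group sits on C4, next to the ring carbonyl carbon C2, and a trifluoroacetyl group sits on C7, the ring partner of C5. The reactant `N#C[C@@H]1C(=O)C=C1C(=O)C(F)(F)F` has a ring of four members. Drawn with labels, the step is `N#C[C@@H:4]1[C:2](=O)[CH:5]=[C:7]1C(=O)C(F)(F)F>>N#C/[CH:4]=[C:7](/C(=O)C(F)(F)F)[CH:5]=[C:2]=O`.

What has to change? C2-C4 breaks, C2-C5 rises to a double bond, C7-C4 rises to a double bond and C5-C7 drops to a single bond. The step drawn here, read from left to right, is an electrocyclic ring opening of a cyclobutenone to a vinylketene.

How high should the climb be? The forecaster reasoned that the cyano group on C4 would lower the barrier. It thought that the pull of the trifluoroacetyl group would stabilise the partly opened transition state. The barrier should then lie below that of an unsubstituted ring of this type.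

Where should the product lie? The forecaster judged the opening of the small ring to be the main driving force. It reasoned that a ketene is a less stable carbonyl than a ring ketone. With both groups conjugated along the open chain, the product should sit somewhat below the reactant.

How high is the barrier in the calculation? The level is ωB97M-V/def2-TZVP//B3LYP-D3(BJ)/def2-SVP in the gas phase and the energies are given in electronic energy, unless something else is named; a barrier is counted from the reactant at its lowest located minimum. The saddle point carries a 24.9 kcal/mol barrier in electronic energy above the reactant at its lowest located minimum at ωB97M-V/def2-TZVP//B3LYP-D3(BJ)/def2-SVP in the gas phase. The blind forecast of 26.0 kcal/mol for the barrier in electronic energy above the reactant at its lowest located minimum at ωB97M-V/def2-TZVP//B3LYP-D3(BJ)/def2-SVP in the gas phase lies 1.1 kcal/mol over the calculated value and counts as a hit.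

Does another starting point exist? The minimum at the reactant end of the path is a starting point of its own. Counted from it, the saddle point has a 24.9 kcal/mol barrier in electronic energy above the minimum at the reactant end of the path at ωB97M-V/def2-TZVP//B3LYP-D3(BJ)/def2-SVP in the gas phase.

What do other levels make of the same geometries? With the saddle point and the minima on both sides kept as optimised at B3LYP-D3(BJ)/def2-SVP, the barrier in electronic energy above the reactant at its lowest located minimum in the gas phase comes to 21.4 kcal/mol at B3LYP-D3(BJ)/def2-SVP, 21.3 kcal/mol at B3LYP-D3(BJ)/6-31G(d), 25.1 kcal/mol at M06-2X/6-31G(d) and 24.9 kcal/mol at ωB97M-V/def2-TZVP. Set against the geometry's own level, going from B3LYP-D3(BJ)/def2-SVP to B3LYP-D3(BJ)/6-31G(d)//B3LYP-D3(BJ)/def2-SVP, in electronic energy in the gas phase, moves the barrier, counted from the reactant at its lowest located minimum, by 0.1 kcal/mol, which counts as about the same. In a second comparison, going from B3LYP-D3(BJ)/def2-SVP to M06-2X/6-31G(d)//B3LYP-D3(BJ)/def2-SVP, in electronic energy in the gas phase, raises the barrier, counted from the reactant at its lowest located minimum, by 3.7 kcal/mol.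

Where does the step lead? The path has a reaction energy of -7.6 kcal/mol in electronic energy between the minima at the two ends of the path at ωB97M-V/def2-TZVP//B3LYP-D3(BJ)/def2-SVP in the gas phase. Its geometry level has a reaction energy of -12.2 kcal/mol in electronic energy between the minima at the two ends of the path at B3LYP-D3(BJ)/def2-SVP in the gas phase. The separate molecules have a reaction energy of -9.4 kcal/mol in electronic energy between the separate, relaxed molecules of the two sides at ωB97M-V/def2-TZVP//B3LYP-D3(BJ)/def2-SVP in the gas phase. The blind forecast of -4.0 kcal/mol for the reaction energy in electronic energy between the separate, relaxed molecules of the two sides at ωB97M-V/def2-TZVP//B3LYP-D3(BJ)/def2-SVP in the gas phase lies 5.4 kcal/mol over the calculated value.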